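`C[O:9][C@H:7](N)[C:2](C)(C)[OH:3]`

The bonds that have to be made and broken lie among C2, C7, O3 and O9, the labelled atoms of `C[O:9][C@H:7](N)[C:2](C)(C)[OH:3]>>C[O:9][C:2](C)(C)[C@H:7](N)[OH:3]`. The class of this step gathers steps that start from one molecule, drawn from two public data sets and recomputed alike, in each of which, as here, two carbon-oxygen bonds form and two carbon-oxygen bonds break. For the class it counts which bonds change and which of them share an atom, nothing else in the molecule; no member has more than 9 non-hydrogen atoms. The reactant is built on the bond joining two neighbouring carbons, C2 and C7; it carries no formal charge and has no ring. C2 bears two methyl groups and the hydroxyl oxygen O3, and it carries no hydrogen. C7 bears one hydrogen, an amino group and O9, the oxygen of a methoxy group. O3 is bonded to C2 and to one hydrogen; O9 is bonded to C7 and to the methyl carbon of that methoxy group. At C2, the bond C2-O9 forms and C2-O3 breaks; at C7, C7-O3 forms and C7-O9 breaks. At the saddle point the reacting atoms C2, O3, C7 and O9 form a ring of four atoms. In the product, C2 bears the methoxy group through the new C2-O9 bond, beside its two methyl groups, and C7 bears a hydroxyl group through the new C7-O3 bond, beside its amino group and its hydrogen. The geometries come from B3LYP-D3(BJ)/def2-SVP; the barriers, electronic energies in the gas phase, count from the minimum at the reactant end of the path. 80.9 kcal/mol at B3LYP/def2-SVP, 79.9 kcal/mol at B3LYP-D3(BJ)/def2-SVP: this step's barrier moves by -1.0 kcal/mol between the two. That move has a median of -0.3 kcal/mol in its class (127 steps computed alike) and runs from -0.6 kcal/mol to 0.0 kcal/mol in eight of ten: this step lies under the lower end of that span. A small median move, -0.3 kcal/mol: what counts on a next step of this class computed alike is the allowance, 0.3 kcal/mol around the barrier at B3LYP/def2-SVP with the median added: it held in eight of ten or more of these steps. For this step the sum of 80.9 kcal/mol and the median is 80.6 kcal/mol; the barrier at B3LYP-D3(BJ)/def2-SVP is 79.9 kcal/mol, 0.7 kcal/mol away, outside the allowance; without the median the distance is 1.0 kcal/mol. This step is one of the 127 steps counted.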